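Let us begin with what stands on the board: `COC(=O)[N:7]=[N+:2]=[N-:8].C/[CH:5]=[CH:6]/C=O>>COC(=O)[N:7]1[N:2]=[N:8][C@@H:6](C=O)[C@@H:5]1C`. On the left, N7 carries a methoxycarbonyl group, N2 sits in the middle of the three-nitrogen chain, and N8 is its free end. In the alkene, C5 carries a methyl group and C6 carries an aldehyde group. Across the arrow we read two new bonds, N7-C5 and N8-C6, so a ring of five atoms closes, with the methyl group and the aldehyde group on neighbouring ring carbons. C5-C6 drops to a single bond, and N7-N2 drops to a single bond.

As drawn, from left to right, this step is a 1,3-dipolar cycloaddition of an azide to an alkene.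

At the saddle point the reacting atoms form a ring of five atoms, and it is s-cis: the oxygen of the carbonyl group on C6 is on the same side of its bond to C6 as the double bond C5-C6. We optimise this saddle point and the minima on both sides at B3LYP-D3(BJ)/def2-SVP, and every other level we discuss is a single point on those structures. How high is the barrier, what is the reaction energy, and how far do these numbers differ from level to level?

Energies are given in electronic energy at B3LYP-D3(BJ)/def2-SVP in the gas phase and a barrier is counted from the separated molecules, unless something else is named. The geometry's own level gives a 12.2 kcal/mol barrier at B3LYP-D3(BJ)/def2-SVP in the gas phase, in electronic energy, above the separated molecules. For the reaction, the same level has a -24.7 kcal/mol reaction energy at B3LYP-D3(BJ)/def2-SVP in the gas phase, in electronic energy, between the separate, relaxed molecules of the two sides.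

Now we leave the structures as they are and change the level. Our first single point gives an 18.6 kcal/mol barrier at B3LYP/6-31G(d)//B3LYP-D3(BJ)/def2-SVP in the gas phase, in electronic energy, above the separated molecules, paired with a -19.2 kcal/mol reaction energy at B3LYP/6-31G(d)//B3LYP-D3(BJ)/def2-SVP in the gas phase, in electronic energy, between the separate, relaxed molecules of the two sides. Set against our starting level, from B3LYP-D3(BJ)/def2-SVP to B3LYP/6-31G(d)//B3LYP-D3(BJ)/def2-SVP the barrier, counted from the separated molecules, rises by 6.4 kcal/mol; both barriers are in electronic energy in the gas phase.

We stay with that basis set for one more level, which gives an 11.5 kcal/mol barrier at B3LYP-D3(BJ)/6-31G(d)//B3LYP-D3(BJ)/def2-SVP in the gas phase, in electronic energy, above the separated molecules, paired with a -26.1 kcal/mol reaction energy at B3LYP-D3(BJ)/6-31G(d)//B3LYP-D3(BJ)/def2-SVP in the gas phase, in electronic energy, between the separate, relaxed molecules of the two sides. On the shift, from B3LYP-D3(BJ)/def2-SVP to B3LYP-D3(BJ)/6-31G(d)//B3LYP-D3(BJ)/def2-SVP the barrier, counted from the separated molecules, moves by 0.7 kcal/mol: the two values count as about the same; both barriers are in electronic energy in the gas phase.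

Another basis set comes next, with a 17.3 kcal/mol barrier at B3LYP-D3(BJ)/def2-TZVP//B3LYP-D3(BJ)/def2-SVP in the gas phase, in electronic energy, above the separated molecules and a -17.2 kcal/mol reaction energy at B3LYP-D3(BJ)/def2-TZVP//B3LYP-D3(BJ)/def2-SVP in the gas phase, in electronic energy, between the separate, relaxed molecules of the two sides. Here, from B3LYP-D3(BJ)/def2-SVP to B3LYP-D3(BJ)/def2-TZVP//B3LYP-D3(BJ)/def2-SVP the barrier, counted from the separated molecules, rises by 5.1 kcal/mol; both barriers are in electronic energy in the gas phase.

Two further levels remain on the board, each with a functional of its own. The calculation now has a 22.2 kcal/mol barrier at M06-2X/def2-TZVP//B3LYP-D3(BJ)/def2-SVP in the gas phase, in electronic energy, above the separated molecules, paired with a -23.8 kcal/mol reaction energy at M06-2X/def2-TZVP//B3LYP-D3(BJ)/def2-SVP in the gas phase, in electronic energy, between the separate, relaxed molecules of the two sides. We note the shift: from B3LYP-D3(BJ)/def2-SVP to M06-2X/def2-TZVP//B3LYP-D3(BJ)/def2-SVP the barrier, counted from the separated molecules, rises by 10.0 kcal/mol; both barriers are in electronic energy in the gas phase.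

Our last single point gives an 18.8 kcal/mol barrier at ωB97X-D/6-311+G(d,p)//B3LYP-D3(BJ)/def2-SVP in the gas phase, in electronic energy, above the separated molecules, paired with a -27.2 kcal/mol reaction energy at ωB97X-D/6-311+G(d,p)//B3LYP-D3(BJ)/def2-SVP in the gas phase, in electronic energy, between the separate, relaxed molecules of the two sides. Finally, from B3LYP-D3(BJ)/def2-SVP to ωB97X-D/6-311+G(d,p)//B3LYP-D3(BJ)/def2-SVP the barrier, counted from the separated molecules, rises by 6.6 kcal/mol; both barriers are in electronic energy in the gas phase.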